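`CC[n:9]1[n:3][c:1](-c2ccc(Br)cc2)[o:2][c:8]1=O`

An ethyl group sits on N9 and a para-bromophenyl group on C1 in the reaction as drawn, `CC[n:9]1[n:3][c:1](-c2ccc(Br)cc2)[o:2][c:8]1=O>>CC[N-:9][N+:3]#[C:1]c1ccc(Br)cc1.O=[C:8]=[O:2]`. The step drawn here, read from left to right, is a loss of carbon dioxide from a 1,3,4-oxadiazol-2(3H)-one to a nitrile imine. The reactant is a five-membered ring in which N9 is bonded to N3, N3 to C1, C1 to O2, O2 to C8 and C8 back to N9. C8 also carries an exocyclic oxygen as a carbonyl group, which gives it three neighbours: N9 and two oxygens. C1 carries the aryl ring as its substituent, and its ring neighbours are a nitrogen, N3, and an oxygen, O2. N3 carries no substituent, and N9 has the ethyl group as its one substituent outside the ring. The step opens the ring at two places: C1-O2 breaks and N9-C8 breaks. That cuts the ring into two parts: C8 with O2 and the carbonyl oxygen becomes carbon dioxide, `O=[C:8]=[O:2]`, and the chain of N9, N3 and C1 becomes `CC[N-:9][N+:3]#[C:1]c1ccc(Br)cc1`. In the carbon dioxide, C8-O2 rises to a double bond, and C8 now bears two double-bonded oxygens. In the other product, C1-N3 is drawn as a triple bond, C1 bears that bond and the aryl ring, N3 carries a formal positive charge, and N9 carries a formal negative charge beside its ethyl group. The geometries come from B3LYP-D3(BJ)/def2-SVP; the barriers, electronic energies in the gas phase, count from the reactant at its lowest located minimum. From B3LYP-D3(BJ)/def2-SVP to ωB97M-V/def2-TZVP this step's barrier goes from 54.9 kcal/mol to 60.9 kcal/mol: by +6.0 kcal/mol. Among the 92 steps of its class computed alike the median move is +5.7 kcal/mol; between +5.0 kcal/mol and +6.7 kcal/mol lie eight of ten: this step lies inside that span. For a next step computed alike expect the barrier at ωB97M-V/def2-TZVP within 1.0 kcal/mol of its barrier at B3LYP-D3(BJ)/def2-SVP plus the class's median: of the steps counted, eight of ten or more bear that out. With nothing added this step's barriers at B3LYP-D3(BJ)/def2-SVP and at ωB97M-V/def2-TZVP lie 6.0 kcal/mol apart; once the median is added the distance is 0.3 kcal/mol (the sum: 60.6 kcal/mol): within the allowance. The 92 steps counted include this step.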